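For the step `[H]/N=[C:7](/N)[O:1][C:9](C#C)=[CH2:6]>>[H]/N=[C:7](/N)[CH2:6][C:9](C#C)=[O:1]`, what gap separates its barrier in two kinds of calculation, where does that gap stand among the steps of its class, and what allowance does it give for a next step? C7-C6 has to be made and C7-O1 has to be broken. In this step a carbon-carbon bond forms, a carbon-oxygen bond breaks, a carbon-oxygen single bond becomes a double bond and a carbon-carbon double bond becomes a single bond; the steps of its class, steps that start from one molecule, taken from a public data set and computed anew, all share this pattern of bonds between the same elements. The class takes in which changing bonds share an atom and leaves out all else in a structure; in size the members go up to 10 non-hydrogen atoms. The reactant is an open chain, an isourea whose oxygen O1 links C7 to C9. C7 carries an imino group, an amino group and O1. C9 carries O1, an ethynyl group and a double bond to C6, and C6 is a methylene end with two hydrogens. The carbon C7, with its two nitrogen groups, passes from O1 to C6. At the saddle point the reacting atoms C7, O1, C9 and C6 form a ring of four atoms. C9-O1 rises to a double bond and C9-C6 drops to a single bond. The product `[H]/N=[C:7](/N)[CH2:6][C:9](=[O:1])C#C` is an amidine and a ketone in one chain: C7 now bears the imino group, the amino group and C6, C6 is a methylene group between C7 and C9, and O1 is the carbonyl oxygen on C9. Barriers from the minimum at the reactant end of the path, in electronic energy, in the gas phase, on geometries optimised at B3LYP-D3(BJ)/def2-SVP. From B3LYP/def2-SVP to B3LYP-D3(BJ)/def2-SVP this step's barrier goes from 58.0 kcal/mol to 57.3 kcal/mol: by -0.7 kcal/mol. That move has a median of -0.6 kcal/mol in its class (82 steps computed alike) and runs from -1.8 kcal/mol to -0.1 kcal/mol in eight of ten: this step lies inside that span. Here the allowance outweighs the class's median move, -0.6 kcal/mol; take the barrier at B3LYP/def2-SVP of a next step computed alike and add the median of its class; the barrier at B3LYP-D3(BJ)/def2-SVP should lie within 1.2 kcal/mol of that: of the steps counted, eight of ten or more bear that out. With nothing added this step's barriers at B3LYP/def2-SVP and at B3LYP-D3(BJ)/def2-SVP lie 0.7 kcal/mol apart; adding the median gives 57.4 kcal/mol and leaves 0.1 kcal/mol: within the allowance. This step belongs to the 82 steps counted.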